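The reactant `CC(C)/[N:7]=[CH:1]/[O:5][C:8](C)=O` is an open-chain imine whose carbon C1 bears one hydrogen and an acetoxy group, attached through O5, while its nitrogen N7 bears an isopropyl group. The carbonyl carbon C8 of that acetoxy group carries a methyl group and a doubly bonded oxygen. The product is `CC(C)[N:7]([C:8](C)=O)[CH:1]=[O:5]`. The step drawn here, read from left to right, is a Mumm rearrangement. Between the two structures, the O5-C8 bond breaks and the N7-C8 bond forms. The C1-N7 bond drops to a single bond, and the C1-O5 bond rises to a double bond. In the product, N7 bears the acetyl group beside the isopropyl group and C1, and C1 with O5 makes up a formyl group. The two barriers are taken from the reactant at its lowest located minimum; one level serves throughout, B3LYP-D3(BJ)/def2-SVP in the gas phase, for geometries and harmonic frequencies too; in this class one molecule passes through the saddle point. The energy that vibrations keep at absolute zero, the zero-point energy, differs between starting point and saddle point: that difference is added to the electronic barrier. This step shows 23.5 kcal/mol as electronic barrier and 22.7 kcal/mol with zero-point energy, hence a correction of -0.8 kcal/mol. The class is counted over 155 steps: their median correction is -0.8 kcal/mol, and four in five of them fall between -1.1 kcal/mol and -0.6 kcal/mol; the step told here lies inside that range. For a further step of the class: its electronic barrier less 0.8 kcal/mol, margin 0.3 kcal/mol: enough in at least four of five counted steps. Applied here the rule yields 22.7 kcal/mol, the calculation 22.7 kcal/mol; that leaves 0.0 kcal/mol, which is inside the margin.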